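What can be trusted before any number appears? The drawing: `C[S:6][O:1][C@@H:8](c1ccc(Cl)cc1)[C:5]#[CH:3]>>C[S@:6]([CH:3]=[C:5]=[CH:8]c1ccc(Cl)cc1)=[O:1]`. C8 carries a hydrogen, a chlorophenyl ring and O1, and it is joined to C5. C5 and C3 share a triple bond, and C3 is the terminal carbon with its hydrogen. O1 is bound to S6, which holds a methyl group. On the right, S6 is bonded to C3 and to O1, and C8 has parted from O1. The C3-S6 bond forms and the C8-O1 bond breaks. C5-C8 rises to a double bond, C3-C5 drops to a double bond, and O1-S6 rises to a double bond. The reacting atoms S6, O1, C8, C5 and C3 form a ring of five atoms at the transition state. The step drawn here, read from left to right, is a [2,3]-sigmatropic rearrangement of a propargylic sulfenate to an allenyl sulfoxide.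

How high is the barrier of this step? Is that one number or several? Which kind of energy is being quoted, and from which zero is it counted?

A convention has to come first. The setting, unless another is named: electronic energy, ωB97M-V/def2-TZVP//B3LYP-D3(BJ)/def2-SVP, the gas phase, with a barrier measured from the reactant at its lowest located minimum. On that footing the calculation finds a barrier of 22.2 kcal/mol at ωB97M-V/def2-TZVP//B3LYP-D3(BJ)/def2-SVP in the gas phase, in electronic energy, above the reactant at its lowest located minimum.

What happens once the nuclei are allowed their vibrations? With zero-point energy included, the step has a barrier of 20.8 kcal/mol at ωB97M-V/def2-TZVP//B3LYP-D3(BJ)/def2-SVP in the gas phase, in electronic energy with zero-point energy, above the reactant at its lowest located minimum. Next comes the enthalpy, with a barrier of 20.6 kcal/mol at ωB97M-V/def2-TZVP//B3LYP-D3(BJ)/def2-SVP in the gas phase, in enthalpy, above the reactant at its lowest located minimum. The free energy then stands at a barrier of 21.0 kcal/mol at ωB97M-V/def2-TZVP//B3LYP-D3(BJ)/def2-SVP in the gas phase, in free energy (harmonic, 1 atm), above the reactant at its lowest located minimum. What does the same swap do at the level of the geometry? There, at B3LYP-D3(BJ)/def2-SVP in the gas phase, free energy (harmonic, 1 atm) in place of electronic energy lowers the barrier, counted from the reactant at its lowest located minimum, by 1.2 kcal/mol.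

Can the soft vibrations be trusted as harmonic? The treatment of low modes after Grimme gives each vibration an entropy between that of a harmonic oscillator and that of a free rotor, closer to the rotor the softer the vibration, while zero-point energy and enthalpy stay harmonic. Treated this way, the step shows a barrier of 21.0 kcal/mol at ωB97M-V/def2-TZVP//B3LYP-D3(BJ)/def2-SVP in the gas phase, in free energy (low modes after Grimme, 1 atm), above the reactant at its lowest located minimum.

And the standard state? The harmonic treatment at the molar state yields a barrier of 21.0 kcal/mol at ωB97M-V/def2-TZVP//B3LYP-D3(BJ)/def2-SVP in the gas phase, in free energy (harmonic, 1 M), above the reactant at its lowest located minimum. The computed value with both choices made is a barrier of 21.0 kcal/mol at ωB97M-V/def2-TZVP//B3LYP-D3(BJ)/def2-SVP in the gas phase, in free energy (low modes after Grimme, 1 M), above the reactant at its lowest located minimum.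

Where does the count begin? This step has one reactant molecule, and the two candidates are its lowest minimum and the minimum at the reactant end of the path. With the second candidate as the zero, the step has a barrier of 22.2 kcal/mol at ωB97M-V/def2-TZVP//B3LYP-D3(BJ)/def2-SVP in the gas phase, in electronic energy, above the minimum at the reactant end of the path.

Where does the step lead? The path has a reaction energy of 2.2 kcal/mol at B3LYP-D3(BJ)/def2-SVP in the gas phase, in electronic energy, between the minima at the two ends of the path. The step has a reaction energy of -5.3 kcal/mol at ωB97M-V/def2-TZVP//B3LYP-D3(BJ)/def2-SVP in the gas phase, in electronic energy, between the minima at the two ends of the path.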